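Groups on and next to the reacting atoms, straight off the drawing: `C/[C:9](C#N)=[C:5](\[OH:2])[C:8](N)=O>>[H]/[O+:2]=[C-:5]/[C:9](C)(C#N)[C:8](N)=O`. The class of this step gathers steps that start from one molecule, drawn from a public data set and recomputed at one level, in each of which, as here, a carbon-carbon bond forms, a carbon-carbon bond breaks, a carbon-oxygen single bond becomes a double bond and a carbon-carbon double bond becomes a single bond. In the steps of one class the same bonds change and the same ones share an atom; the members have at most 10 non-hydrogen atoms. The reactant is an enol. C5 carries the hydroxyl oxygen O2 and, through its carbonyl carbon C8, a primary amide group, and C5 is double-bonded to C9. C9 carries a methyl group and a cyano group. The amide group is the one that changes its place: C5-C8 breaks and C8-C9 forms, which moves the amide carbon from one alkene carbon to its neighbour. C5, C8 and C9 are the three atoms of the ring at the saddle point, and O2 lies outside that ring. C5-C9 drops to a single bond and C5-O2 rises to a double bond. In the product, C9 is a saturated carbon with four carbon neighbours: the methyl carbon, the cyano carbon, C8 and C5. C5 now has two neighbours, O2 and C9, and is drawn with a formal negative charge. O2, with its hydrogen, is drawn with a formal positive charge, and the drawn molecule is neutral overall. Measured from the minimum at the reactant end of the path, the two barriers share one level, B3LYP-D3(BJ)/def2-SVP in the gas phase, which also gave geometries and harmonic frequencies; in this class one molecule passes through the saddle point. At absolute zero the vibrations still hold energy, the zero-point energy; its change up to the saddle point corrects the electronic barrier. With zero-point energy the barrier of this step reads 75.6 kcal/mol, in electronic energy 77.9 kcal/mol: they differ by the correction, -2.3 kcal/mol. Among 65 steps of this class the correction runs from -2.5 kcal/mol to -1.4 kcal/mol in four cases of five, with -1.9 kcal/mol as its median; the step told here lies inside that range. Taking 1.9 kcal/mol off the electronic barrier of each of these steps gave the one with zero-point energy to within 0.6 kcal/mol in at least four cases in five: the margin to keep. Applied here the rule yields 76.0 kcal/mol, the calculation 75.6 kcal/mol; that leaves 0.4 kcal/mol, which is inside the margin.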